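Cyano member: `N#CC[N:1]=[N+:6]=[N-:7].C/[CH:3]=[CH:2]\C#N>>C[C@H:3]1[N:7]=[N:6][N:1](CC#N)[C@H:2]1C#N`.

Hydroxymethyl member: `N#CC[N:1]=[N+:6]=[N-:7].C/[CH:3]=[CH:2]\CO>>C[C@@H:3]1[N:7]=[N:6][N:1](CC#N)[C@@H:2]1CO`.

The two reactions shown share their class: either one, taken from left to right as drawn, is a 1,3-dipolar cycloaddition of an azide to an alkene.

One group separates the two: the cyano member has a cyano group on C2 where the hydroxymethyl member has a hydroxymethyl group. Left-hand side of each: two molecules. One is the azide, the same in both members, with the nitrogen chain N1, N6, N7 and a cyanomethyl group on N1. The other is the alkene, with its C2-C3 double bond, a methyl group on C3 and the varied group on C2. Right-hand side of each: one molecule, a five-membered ring that runs N1, N6, N7, C3, C2 and closes back to N1. The bond changes are the same for both members. Two bonds form, N1-C2 and N7-C3. N1-N6 drops to a single bond, C2-C3 drops to a single bond, and the formal charges on N6 and N7 are gone. Where the varied group sits: directly on C2, an atom whose bonds change, on both sides. On the left C2 is an alkene carbon; on the right it is the ring carbon bonded to N1.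

What is compared throughout is the electronic reaction energy in the gas phase; reactants and products keep the structures optimised at B3LYP-D3(BJ)/def2-SVP, at whichever level their energy is computed; lower means more negative or less positive, and a lower member is named only where the two differ by more than 1.0 kcal/mol; both reaction energies are defined alike: the difference between the separate, relaxed molecules of the two sides, with the left-hand side subtracted.

At B3LYP-D3(BJ)/def2-SVP, -23.6 kcal/mol is computed as the reaction energy of the cyano member, -35.2 kcal/mol as that of the hydroxymethyl member: the hydroxymethyl member is lower in reaction energy by 11.6 kcal/mol.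

The cyano member has a reaction energy of -27.5 kcal/mol at ωB97M-V/def2-TZVP, the hydroxymethyl member one of -38.0 kcal/mol; the difference comes to 10.5 kcal/mol, and the lower value belongs to the hydroxymethyl member.

The difference, the hydroxymethyl member's reaction energy less the cyano member's, is itself a reaction energy: that of a formal exchange, the hydroxymethyl member's reaction run forwards and the cyano member's run backwards.

Putting ωB97M-V/def2-TZVP in place of B3LYP-D3(BJ)/def2-SVP shifts the cyano member's reaction energy by -3.9 kcal/mol and the hydroxymethyl member's by -2.8 kcal/mol; that takes the difference from -11.6 kcal/mol to -10.5 kcal/mol: a change of 1.1 kcal/mol.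

The count for this class covers 490 pairs built from 505 reactions: one reaction energy shifts by 2.9 kcal/mol and a pair's difference by 0.4 kcal/mol (median sizes); in eight pairs out of ten the difference changes by 0.9 kcal/mol at most; ranking is possible at B3LYP-D3(BJ)/def2-SVP for 350 pairs: at ωB97M-V/def2-TZVP the ranking comes out the same in 297, opposite in 3, too close to call in 50; this pair is part of that count.

Given a further pair from this class, no correction is applied: the difference at B3LYP-D3(BJ)/def2-SVP is taken over at ωB97M-V/def2-TZVP, and eight times out of ten that misses by 0.9 kcal/mol or less; of the 350 ranked pairs the ranking survives in 297; single reaction energies are shifted at least twice as much, 2.9 kcal/mol against 0.4 kcal/mol in the median; whether either level is right in itself, these counts do not say.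

Held against that rule, this pair's difference changes by 1.1 kcal/mol, outside the rule's 0.9 kcal/mol; the ranking is the same both times: the hydroxymethyl member lies lower at B3LYP-D3(BJ)/def2-SVP and at ωB97M-V/def2-TZVP.

How often such an estimate holds was counted on some computed cases of the class; for further cases it may hold less often.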